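The question: in the step `COC(OC)/[CH:8]=[CH:6]/[CH:4]=[CH:5]\[CH:2]=[C:7]=O>>COC(OC)[C@@H:8]1[CH:6]=[CH:4][CH:5]=[CH:2][C:7]1=O`, which bonds change, and what does the calculation give for its two sides?

At one end of the open chain, C8 carries a dimethoxymethyl group and a single hydrogen, and at the other end, C7 bears the oxygen of a ketene group. The atoms next to them, C6 and C2, each carry a single hydrogen.

The step drawn here, read from left to right, is a six-electron ring closure of a dienylketene to a cyclohexa-2,4-dienone.

One molecule stands on each side, and the two are isomers. The reactant is acyclic, and its carbon chain runs from C8 to C7 through three carbon-carbon double bonds: C8-C6, C4-C5 and C2-C7, with the middle one drawn cis. The product is a cyclic ketone with a six-membered carbon ring.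

The new bond on the product side is C7-C8, a carbon-carbon single bond between the two chain ends, and it closes the ring. No bond breaks. C7-C2 drops to a single bond, as do C5-C4 and C6-C8. C2-C5 rises to a double bond, and C4-C6 rises to a double bond. C7, a ketene carbon on the left, is the carbonyl carbon of the ring ketone on the right. C8, a doubly bonded carbon on the left, is a saturated stereocentre on the right, drawn with one configuration.

For both reaction energies the reactant side's energy is taken off the product side's: a difference between the reactant and the product, each at its lowest located minimum; the class is one in which one molecule becomes another; everything here is at B3LYP-D3(BJ)/def2-SVP in the gas phase, the geometries and harmonic frequencies too; free energies are for ideal gases at 298.15 K, each species at 1 atm. The electronic reaction energy of this step, -26.4 kcal/mol, becomes -21.5 kcal/mol in free energy: the correction amounts to +4.9 kcal/mol. The correction splits into +1.3 kcal/mol from zero-point energy and thermal enthalpy and +3.6 kcal/mol from the entropy term. For the 14,077 computed steps of whatever class in which one molecule becomes another, the largest with 26 non-hydrogen atoms, the corrections have their median at 0.0 kcal/mol; -1.7 kcal/mol to +2.8 kcal/mol holds four in five; for a step whose class is not counted, that gives: the electronic reaction energy as it stands, margin 2.8 kcal/mol. Counting this class alone, 127 steps give a median correction of +3.4 kcal/mol, four in five between +2.6 kcal/mol and +4.3 kcal/mol; this step lies over that range. With the class known, add 3.4 kcal/mol to a further step's electronic reaction energy to get the one in free energy, with a margin of 0.9 kcal/mol, as far as that range reaches from the median; the margins told here describe the correction's spread, not the reaction energy's accuracy. Here the rule by the count of molecules leaves -26.4 kcal/mol as it stands, and the calculation gives -21.5 kcal/mol: a gap of 4.9 kcal/mol, outside that rule's margin of 2.8 kcal/mol. With the class known, -26.4 kcal/mol plus 3.4 kcal/mol comes to -23.0 kcal/mol, which leaves 1.5 kcal/mol to the computed -21.5 kcal/mol, outside the class's margin of 0.9 kcal/mol; on this step the class's rule is the closer of the two.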